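A: At the reactant end of the path stands `C[N:5]([CH3:9])[CH2:2][C:7](C)(N)O`. N5 carries three carbons: an unlabelled methyl group, the methyl carbon C9 and the methylene carbon C2. C2 is bonded to C7, and C7 bears a methyl group, an amino group and a hydroxyl group. H9 sits on C9.

B: And the whole step, as drawn?

A: It is `C[N:5]([CH3:9])[CH2:2][C:7](C)(N)O>>C[N+:5](=[CH2:9])[CH2-:2].C[C@@H:7](N)O`. One molecule goes in and two come out.

B: Describe the two that come out.

A: In `C[N+:5](=[CH2:9])[CH2-:2]`, N5 bears a formal positive charge and C2 a formal negative charge, and C9 is joined to N5 by a double bond. In `C[C@@H:7](N)O`, C7 keeps its methyl, amino and hydroxyl groups, and H9 stands where C2 stood.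

B: Then read the bonds off the drawing.

A: C7-C2 breaks. C9-H9 breaks. C7-H9 forms, so H9 passes from C9 to C7. C9-N5 rises to a double bond. At the transition state the reacting atoms C7, C2, N5, C9 and H9 form a ring of five atoms.

B: Now the path itself.

A: The path runs in one stage. What follows is electronic energy at B3LYP-D3(BJ)/def2-SVP in the gas phase wherever nothing else is named, with each barrier counted from the minimum at the reactant end of the path. Bond orders are Wiberg bond orders in the IAO basis.

B: Follow H9 and C7 along the path, with C7-C2 in view.

A: The atoms to watch are C7, C2, C9 and H9. 24% into the stretch of the path in which the bonds change, the electronic energy at B3LYP-D3(BJ)/def2-SVP in the gas phase stands at 53.5 kcal/mol above the minimum at the reactant end of the path; C7-H9 is 2.26 Å long (bond order 0.03), C7-C2 is 2.19 Å long (0.67), C9-H9 is 1.11 Å long (0.92).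

B: Where does the transition state lie?

A: The transition state lies at 76% of the stretch of the path in which the bonds change.

B: How far have the bond changes come there?

A: Judged by how far the bond changes have come at the transition state, 46% on average (under 40% early, over 60% late), the transition state is central; the per cent of the stretch says where it lies on the way, which is another measure.

B: How high is that saddle point?

A: The climb comes out as a 77.7 kcal/mol barrier in electronic energy above the minimum at the reactant end of the path at B3LYP-D3(BJ)/def2-SVP in the gas phase. Beside it stands an 84.9 kcal/mol barrier in electronic energy above the minimum at the reactant end of the path at ωB97M-V/def2-TZVP//B3LYP-D3(BJ)/def2-SVP in the gas phase.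

B: Back to the atoms. Take the two bonds to H9 and C7-C2 once again.

A: Look at C7-H9, C9-H9 and C7-C2. 75% into the stretch of the path in which the bonds change, the electronic energy at B3LYP-D3(BJ)/def2-SVP in the gas phase stands at 77.5 kcal/mol above the minimum at the reactant end of the path; C7-H9 is 1.62 Å long (bond order 0.28), C7-C2 is 2.67 Å long (0.33), C9-H9 is 1.23 Å long (0.66). At 75% of that stretch the path is not yet at its end: the energy there lies 34.2 kcal/mol above the minimum at the product end of the path. The calculation gives a 43.3 kcal/mol reaction energy in electronic energy between the minima at the two ends of the path at B3LYP-D3(BJ)/def2-SVP in the gas phase.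

B: Do C9-H9 and C7-H9 change one after the other, or as a pair?

A: Along the path C9-H9 and C7-H9 change together.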